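`Clc1ccccc1[C:10]([CH:7]=[C:1]=[O:4])=[O:9].C[C:5]#[CH:3]`

Let us begin at the board with one position, the group on C10, and the twelve groups tried there: 2-chlorophenyl, isopropyl, propyl, pentafluorophenyl, 4-acetylphenyl, 4-(trifluoromethyl)phenyl, 3-chlorophenyl, 4-pyridyl, phenyl, cyclopentyl, 3,5-difluorophenyl and trifluoromethyl.

We write out the 2-chlorophenyl member in full, and its labels serve for all twelve: `Clc1ccccc1[C:10]([CH:7]=[C:1]=[O:4])=[O:9].C[C:5]#[CH:3]>>C[c:5]1[o:9][c:10](-c2ccccc2Cl)[cH:7][c:1](=[O:4])[cH:3]1`. The partner that carries the group is `[O:4]=[C:1]=[CH:7][C:10](=[O:9])c1ccccc1Cl`, and the other partner, `[CH:3]#[C:5]C`, is the same throughout. The group sits on C10, which bears the carbonyl oxygen O9 and is joined to C7; C7 is double-bonded to C1, and C1 is double-bonded to O4. On the other partner, C5 carries a methyl group and is triply bonded to C3, which carries a hydrogen.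

Reading across the arrow, we see two bonds form: O9-C5 and C1-C3. In the same step O9-C10 drops to a single bond, C7-C1 drops to a single bond, C5-C3 drops to a double bond, and C10-C7 rises to a double bond. The product, `Cc1cc(=O)cc(-c2ccccc2Cl)o1`, has a six-membered ring holding one oxygen, and the group stays on a ring carbon next to that oxygen.

Now, where does the variation sit? The group is bonded to C10, and C10 is bonded to O9, one end of a new bond. The route from the group to C1, an end of the other new bond, runs through C10 and C7.

We can sort the groups by what is bonded to C10. Eight attach through a carbon of a benzene or pyridine ring, and among those, 2-chlorophenyl and pentafluorophenyl carry a halogen on the ring atom next to the point of attachment. Propyl, isopropyl and cyclopentyl attach through a carbon with only carbon and hydrogen around it. Trifluoromethyl attaches through a carbon bearing three fluorines.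

So, how high is the climb in each member, and which other quantity moves with it?

We take the energies now. Unless something else is named, an energy here is an electronic energy at ωB97M-V/def2-TZVP on geometries from B3LYP-D3(BJ)/def2-SVP in the gas phase, and a barrier is counted from the complex of the two partners. We begin by setting two unlike groups side by side: the barrier in electronic energy above the complex of the two partners at ωB97M-V/def2-TZVP//B3LYP-D3(BJ)/def2-SVP in the gas phase for the 2-chlorophenyl member, 24.7 kcal/mol, and that for the isopropyl member, 24.5 kcal/mol, are about the same. A second pair puts a chain beside a ring: the barrier in electronic energy above the complex of the two partners at ωB97M-V/def2-TZVP//B3LYP-D3(BJ)/def2-SVP in the gas phase for the propyl member, 24.4 kcal/mol, and that for the pentafluorophenyl member, 24.5 kcal/mol, are about the same. Next we write a saturated ring beside a ring with two fluorines on it: the barrier in electronic energy above the complex of the two partners at ωB97M-V/def2-TZVP//B3LYP-D3(BJ)/def2-SVP in the gas phase for the 3,5-difluorophenyl member, 23.3 kcal/mol, is lower than that for the cyclopentyl member, 24.8 kcal/mol. On the following line of the board stand the nitrogen ring and the plain phenyl ring: the barrier in electronic energy above the complex of the two partners at ωB97M-V/def2-TZVP//B3LYP-D3(BJ)/def2-SVP in the gas phase for the 4-pyridyl member, 23.1 kcal/mol, and that for the phenyl member, 23.8 kcal/mol, are about the same. The two benzene rings with a substituent across from the point of attachment make a pair as well: the barrier in electronic energy above the complex of the two partners at ωB97M-V/def2-TZVP//B3LYP-D3(BJ)/def2-SVP in the gas phase for the 4-acetylphenyl member, 23.5 kcal/mol, and that for the 4-(trifluoromethyl)phenyl member, 23.2 kcal/mol, are about the same. The 3-chlorophenyl group, still unpaired, comes in with a barrier of 23.4 kcal/mol in electronic energy above the complex of the two partners at ωB97M-V/def2-TZVP//B3LYP-D3(BJ)/def2-SVP in the gas phase for the 3-chlorophenyl member. That leaves the trifluoromethyl group, three fluorines on one carbon: the lowest barrier in electronic energy above the complex of the two partners at ωB97M-V/def2-TZVP//B3LYP-D3(BJ)/def2-SVP in the gas phase in the series is 21.3 kcal/mol, for the trifluoromethyl member.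

We turn to the bonds at the transition state. By bond order is meant the Wiberg bond order in the IAO basis, at B3LYP-D3(BJ)/def2-SVP. The transition state is early in all twelve members. Which of the two new bonds has come further in a chain member and in the trifluoromethyl member? At the transition state of the propyl member, C1-C3 is further along than O9-C5, and at the transition state of the trifluoromethyl member, O9-C5 is less advanced than C1-C3.

Now we write down the distance O9-C5 itself, group by group. The rings with a halogen next to the point of attachment have O9-C5 measuring 2.34 Å at the transition state of the 2-chlorophenyl member and O9-C5 measuring 2.38 Å at the transition state of the pentafluorophenyl member. The three saturated groups have O9-C5 measuring 2.31 Å at the transition state of the propyl member, O9-C5 measuring 2.32 Å at the transition state of the isopropyl member and O9-C5 measuring 2.32 Å at the transition state of the cyclopentyl member. The two rings with halogen on the positions one step further round have O9-C5 measuring 2.36 Å at the transition state of the 3-chlorophenyl member and O9-C5 measuring 2.37 Å at the transition state of the 3,5-difluorophenyl member. The rings changed across from the point of attachment have O9-C5 measuring 2.35 Å at the transition state of the 4-acetylphenyl member, O9-C5 measuring 2.36 Å at the transition state of the 4-(trifluoromethyl)phenyl member and O9-C5 measuring 2.36 Å at the transition state of the 4-pyridyl member. Two groups remain on the board, with O9-C5 measuring 2.34 Å at the transition state of the phenyl member and O9-C5 measuring 2.39 Å at the transition state of the trifluoromethyl member.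

Does the O9-C5 distance at the transition state go along with the barrier?

Among the twelve members, in every pair that differs in both, the lower barrier in electronic energy above the complex of the two partners at ωB97M-V/def2-TZVP//B3LYP-D3(BJ)/def2-SVP in the gas phase goes with the longer O9-C5 distance at the transition state; in fifteen further pairs the barrier differs though that distance does not.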